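`Cc1ccc([C:8](/[CH:4]=[C:5](/C)[O:9][CH:6]=O)=[O:3])cc1`

Reading the drawing: a para-methylphenyl ring sits on C8, a methyl group on C5, one hydrogen on C4, and one hydrogen plus a doubly bonded oxygen on C6. The step as drawn: `Cc1ccc([C:8](/[CH:4]=[C:5](/C)[O:9][CH:6]=O)=[O:3])cc1>>Cc1ccc(/[C:8](=[CH:4]/[C:5](C)=[O:9])[O:3][CH:6]=O)cc1`. As drawn, from left to right, this step is a 1,5-shift of an acyl group between the two oxygens of an enol ester of a 1,3-dicarbonyl compound.

In the reactant C8 is a ketone carbon, double-bonded to O3 and joined by a single bond to C4. C4 is double-bonded to C5. C5 bears the methyl group and O9, and O9 carries the formyl group through the single bond O9-C6. Across C4-C5, as drawn, C8 and O9 stand on the same side, with the methyl group opposite C8. C6 keeps its hydrogen and its doubly bonded oxygen throughout. The para-methylphenyl ring stays on C8 and the methyl group stays on C5.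

The formyl group is what changes partner: O9-C6 breaks and O3-C6 forms, one bond lost and one new, both at C6. The chain O3, C8, C4, C5, O9 links the two oxygens, and every bond along it changes. O3-C8 drops to a single bond, C8-C4 rises to a double bond, C4-C5 drops to a single bond, and C5-O9 rises to a double bond. In the product C5 is the ketone carbon, bearing its methyl group and O9. C8 now bears the ring, O3 and the new double bond to C4, with O3 and C5 on the same side of that bond as drawn. O3 now carries the formyl group.

Barriers from the reactant at its lowest located minimum, in electronic energy, in the gas phase, on geometries optimised at B3LYP-D3(BJ)/def2-SVP. The barrier of this step: 10.0 kcal/mol at B3LYP/def2-SVP; 10.1 kcal/mol at B3LYP-D3(BJ)/def2-SVP; the move, +0.1 kcal/mol. Over 208 steps of the class, computed alike, that change has a median of -0.1 kcal/mol; its middle eight tenths run from -1.8 kcal/mol to +0.3 kcal/mol: this step lies inside that span. A small median move, -0.1 kcal/mol: what counts on a next step of this class computed alike is the allowance, 1.7 kcal/mol around the barrier at B3LYP/def2-SVP with the median added: it held in eight of ten or more of these steps. On this step itself 10.0 kcal/mol with the median added gives 9.9 kcal/mol, 0.2 kcal/mol from the 10.1 kcal/mol at B3LYP-D3(BJ)/def2-SVP: within that allowance; with nothing added the two barriers lie 0.1 kcal/mol apart; this step is itself among the 208 steps counted.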